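The phenyl ring and the fused system of a five-membered and a six-membered ring persist on both sides of the step, each with its substituents in place. The structure in question is `[c:5]1([n:9]c2ccccn2[c:4]1[S:2]c1ccccc1)-[c:7]1[c:3](ccc[c:1]1[O:6]C)[O:8]C`. Energies and geometries rest on OrbMol v2 (a neural network potential). The moving part is the single bond C7-C5, which joins the phenyl ring at C7 to the five-membered ring at C5. The fused system holds a bridgehead nitrogen shared by its two rings. No bond forms or breaks: this is a biaryl-type turn through the plane. Of the four atoms beside the axis, C4 bears a sulfur substituent, N9 is bare, C3 bears a methoxy group and C1 bears a methoxy group. In the flat form C3 lines up with N9, and C1 with C4.

The forecaster began from the drawing alone and noted that the ring bearing the methoxy groups had no hydrogen-only side to offer. At the minimum that ring was placed well out of the heteroaryl plane, with the oxygens pressing on the large sulfur and the lone pairs of O8 and N9 repelling each other. Conjugation across the bond seemed too weak to pull the rings flat, while the phenyl group on sulfur seemed able to fold against the electron-rich ring face and add some dispersion. An open N9 side and a crowded sulfur side suggested a skewed angle short of a full right angle. For the flat form, the forecaster took the passage of O6 by the sulfur as the main cost, and the passage of O8 by N9 as costing mainly lone-pair repulsion, as N9 carries no hydrogen. The outward splay of the five-membered ring, the freedom of the methoxy methyls to point away, the swing of the sulfur's phenyl and bending at the central bond all counted as relief, and an oxygen–sulfur contact seemed gentler than a carbon substituent would be. The forecast therefore settled on a moderate barrier, with rotation hindered but not locked.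

The calculation follows one path, from the starting minimum across the saddle point to the minimum on the far side, and its geometry comes first. The twist of one ring against the other goes from about 65° before the turn to 3° at the transition state and to about 75° after the turn. On the twist at the start the forecaster named 70°, which is about 5° too wide. The torsion C3-C7-C5-C4 is -175° at the saddle. The two edges of the passing rings carry the contacts. At the saddle point, where C3 meets N9, O8···N9 is down to 2.51 Å. On the edge where C1 faces C4, the closest contact at the saddle point is O6···S2 at 2.73 Å. The framework adjusts as well. C7-C5 goes from 1.48 Å before the turn to 1.50 Å in the transition state and to 1.48 Å after the turn. The angle C7-C5-N9 runs from 122° before the turn to 117° in the transition state and to 123° after the turn.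

The energies complete the picture. Barriers count from the starting minimum, as gas-phase electronic energy, unless said otherwise. The turn requires a 15.7 kcal/mol barrier in electronic energy. The barrier is that of a single initial conformer. For the barrier in electronic energy the forecast came to 13.0 kcal/mol, 2.7 kcal/mol too low. Adding thermal terms gives 16.8 kcal/mol as the free energy of activation at 298 K (Grimme's treatment of low modes). The potential was fitted to ωB97M-V with def2-TZVPD. The end minus the start comes to 0.6 kcal/mol in electronic energy, and the two count as level. In free energy at 298 K, end minus start is 0.4 kcal/mol. A turn in the opposite sense is equivalent in the drawing, as one ring is symmetric about the axis, and was not computed.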